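The forecaster could see the drawn structures, the list of bonds that change, the level and the medium; no calculated number was available to it. The reactant `C=[C:7](/[C:1](O)=[CH:9]\[CH3:3])[CH2:6]C` bears a hydroxyl group on C1, an ethyl group attached through C6 to C7, and a methyl group C3 on C9. The products are `C[CH3:6]` and `C=[C:7]=[C:1](O)[CH:9]=[CH2:3]`. Between the two drawings C6-H3 forms, while C3-H3 breaks and C6-C7 breaks. C3-C9 rises to a double bond, C1-C9 drops to a single bond, and C1-C7 rises to a double bond. The reacting atoms form a ring of six atoms at the transition state.

The forecaster reasoned that the hydroxyl group on C1 would stabilise the developing cumulated system by electron donation. It reasoned that the vinyl arm of C9 and C3 would keep that system in conjugation and would reduce its cost. Against this, the forecaster judged C6 to be an ordinary saturated carbon whose fragment would have no special stability. The forecaster thought the carbon-carbon bond to be a strong, unactivated single bond, and it expected a demanding barrier on that account. For the look of the transition state, the forecaster argued that the hydrogen would be shared by two carbons of like character. It assumed that the cleavage of the carbon-carbon bond would be advanced but incomplete, so it expected a central transition state. The forecaster expected both breaking bonds to be stretched there.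

Bond orders (Wiberg, IAO basis) and IAO charges are ours, at B3LYP-D3(BJ)/def2-SVP on the geometries of the RGD1 data set. The saddle point and the energies are that set's own: electronic energies at B3LYP-D3/TZVP in the gas phase, each side as the set optimised it, each molecule on its own. The set assigned the saddle point to this reaction with a trained classifier, and it reports no path followed from it at a DFT level. The geometry of the six-membered ring comes next, beginning with the hydrogen between its two carbons. The optimised saddle point has a C3-H3 distance of 1.25 Å at the transition state; the forecast of 1.40 Å for C3-H3 is 0.15 Å longer than the calculated value and counts as a hit. On the other side of the hydrogen, C6-H3 at the transition state, 1.56 Å, is longer than C3-H3, 1.25 Å. The carbon-carbon contact appears as a C6-C7 distance of 2.55 Å at the transition state. For this bond, the forecast of 2.20 Å for C6-C7 is 0.35 Å shorter than the calculated value. The bond orders tell how much of each change is present in this one picture. C6-H3 has made 34% of its change in bond order, and C3-H3 has made 36% of its change in bond order. C6-C7 has made 68% of its change in bond order. C6-C7 is further along than C3-H3 at the transition state. Over the set, the three forming and breaking bonds have made 46% of their change in bond order on average at the transition state, and the calculation assigns a synchronicity of 0.76 at the transition state. The blind forecast that the transition state would be central holds: the saddle point is central. The energies remain. The calculation finds a 34.4 kcal/mol reaction energy. The back reaction has a 55.1 kcal/mol reverse barrier above the separate products. In the forward direction the saddle point stands at a barrier of 89.4 kcal/mol above the reactant. As to that height, the blind forecast of 55.0 kcal/mol for the barrier lies 34.4 kcal/mol under the calculated value.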